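Look at the two reactants with me, `C/N=N\O` and `CC=O`, and put yourself in the seat of somebody who has only these drawings and the product `CNN(O)C(C)=O`. The forecaster thought at once of the small ring that the reacting atoms would have to close. The forecaster reasoned that the hydrogen would have to be shared between carbon and nitrogen at an angle well away from linear, and that the new bond from carbon to nitrogen would have to form while the pi bond between the two nitrogens was largely present. A costly climb was therefore expected. The forecaster thought that the substituents would help somewhat, and it reasoned that the carbonyl group next to the aldehyde hydrogen should weaken that bond. The forecaster judged that none of this would remove the cost of the ring.

What shape did it picture for the transition state? The forecaster reasoned that a step releasing energy yet forced through an awkward ring should have a central transition state. It expected the bond from carbon to hydrogen to be stretched beyond its normal length, and it expected the bond from carbon to nitrogen to be long.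

Now read the drawings yourself. The labelled reaction is `C/[N:2]=[N:6]\O.C[CH:8]=O>>C[NH:2][N:6](O)[C:8](C)=O`. N2-H8 forms, N6-C8 forms, and C8-H8 breaks. N6-N2 is drawn double in the reactant and single in the product, so it drops to a single bond. The four atoms H8, N2, N6 and C8 make up a ring of four at the saddle point.

What do the distances look like there? The calculation gives N2-H8 at 1.21 Å and N6-C8 at 2.09 Å and C8-H8 at 1.51 Å at the transition state. A word on terms before we count bonding: bond orders are Wiberg bond orders in the IAO basis and charges are IAO charges, at B3LYP-D3(BJ)/def2-SVP on the data set's geometries. The calculation gives a bond order of 0.56 for N2-H8 at the transition state, a bond order of 0.39 for N6-C8 and a bond order of 0.29 for C8-H8. For the bond between the nitrogens it gives a bond order of 1.30 for N6-N2. That is less of the pi bond than the forecaster expected to remain while the bond from carbon to nitrogen formed. How far has each changing bond come? On the two forming bonds: N2-H8 stands at 63% of its change in bond order, and N6-C8 stands at 34% of its change in bond order. On the breaking bond: C8-H8 stands at 68% of its change in bond order. Averaged over them, the three forming and breaking bonds have made 55% of their change in bond order on average.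

How high is the climb? You need the convention for that: what follows is electronic energy at B3LYP-D3/TZVP in the gas phase wherever nothing else is named, with each barrier counted from the separate reactants, each as the data set optimised it on its own. Bond orders and charges are ours, at B3LYP-D3(BJ)/def2-SVP on the geometries of the RGD1 data set; the energies are that set's own, at B3LYP-D3/TZVP; the set assigned the saddle point to this reaction with a trained classifier, and it reports no path followed from it at a DFT level. The calculation gives a barrier in electronic energy at B3LYP-D3/TZVP in the gas phase (above the separate reactants, each as the data set optimised it on its own) that comes to 72.5 kcal/mol. For the balance of the two sides it gives a -16.0 kcal/mol reaction energy in electronic energy at B3LYP-D3/TZVP in the gas phase (between the molecules of the two sides, each as the data set optimised it on its own). For the back reaction it gives a reverse barrier in electronic energy at B3LYP-D3/TZVP in the gas phase (above the product as the data set optimised it on its own) that comes to 88.6 kcal/mol.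

Now take the items one at a time. On the position of the transition state: the blind forecast that the transition state would be central holds: the transition state is central. On the breaking bond: the blind forecast of 1.40 Å for C8-H8 at the transition state was 0.11 Å too short, which counts as a hit. On the bond from nitrogen to carbon: the forecast of 1.85 Å for N6-C8 was 0.24 Å too short. On the barrier: the blind forecast of 39.0 kcal/mol for the barrier in electronic energy at B3LYP-D3/TZVP in the gas phase (above the separate reactants, each as the data set optimised it on its own) was 33.5 kcal/mol too low.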